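Which number is the barrier of this step, when one saddle point can be quoted in so many ways?

Start with the drawing: `CC(C)[C:5]#[N+:9][O-:1].COC[C:7]#[CH:3]>>COC[c:7]1[c:5](C(C)C)[n:9][o:1][cH:3]1`. C5 carries the isopropyl group and is joined by a triple bond to N9, which in turn carries O1. N9 bears the positive formal charge and O1 the negative one. In the other molecule C7 carries the methoxymethyl group, and C3, at the far end of the triple bond, carries a hydrogen. The step drawn here, read from left to right, is a 1,3-dipolar cycloaddition of a nitrile oxide to an alkyne. Two bonds form, C5-C7 and O1-C3, and the product holds a ring of five atoms.

Before any number, look at what a forecaster made of these structures. The forecaster reasoned that the linear dipole must bend on the way to the saddle point, and that the barrier should come from that bending. The forecaster reasoned that the swap of one carbon-carbon pi bond and one carbon-nitrogen pi bond for two sigma bonds should release energy, and that the new isoxazole ring should add to it.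

Now to the numbers. Energies are given in electronic energy at ωB97M-V/def2-TZVP//B3LYP-D3(BJ)/def2-SVP in the gas phase, unless something else is named, and a barrier is counted from the separated molecules.

The starting figure is a barrier in electronic energy above the separated molecules at ωB97M-V/def2-TZVP//B3LYP-D3(BJ)/def2-SVP in the gas phase that comes to 13.0 kcal/mol. The blind forecast of 13.0 kcal/mol for the barrier in electronic energy above the separated molecules at ωB97M-V/def2-TZVP//B3LYP-D3(BJ)/def2-SVP in the gas phase came out exactly right, which counts as a hit.

From here we go through the kinds of energy, one at a time. Zero-point energy is the vibrational energy that a molecule keeps even at absolute zero. Including it leads to a barrier in electronic energy with zero-point energy above the separated molecules at ωB97M-V/def2-TZVP//B3LYP-D3(BJ)/def2-SVP in the gas phase that comes to 13.9 kcal/mol. Enthalpy comes next, with a barrier in enthalpy above the separated molecules at ωB97M-V/def2-TZVP//B3LYP-D3(BJ)/def2-SVP in the gas phase that comes to 13.4 kcal/mol.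

Free energy is the following stop, and the harmonic treatment yields a barrier in free energy (harmonic, 1 atm) above the separated molecules at ωB97M-V/def2-TZVP//B3LYP-D3(BJ)/def2-SVP in the gas phase that comes to 26.5 kcal/mol. The treatment of low modes is a choice of its own, and it yields a barrier in free energy (low modes after Grimme, 1 atm) above the separated molecules at ωB97M-V/def2-TZVP//B3LYP-D3(BJ)/def2-SVP in the gas phase that comes to 27.2 kcal/mol. The standard state is one further choice. The harmonic treatment on that footing yields a barrier in free energy (harmonic, 1 M) above the separated molecules at ωB97M-V/def2-TZVP//B3LYP-D3(BJ)/def2-SVP in the gas phase that comes to 24.7 kcal/mol. The low-mode treatment on the same footing yields a barrier in free energy (low modes after Grimme, 1 M) above the separated molecules at ωB97M-V/def2-TZVP//B3LYP-D3(BJ)/def2-SVP in the gas phase that comes to 25.3 kcal/mol.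

Then ask where the count begins. From a second starting point for the same saddle point the calculation has a barrier in electronic energy above the complex of the two partners at ωB97M-V/def2-TZVP//B3LYP-D3(BJ)/def2-SVP in the gas phase that comes to 19.3 kcal/mol. The free-energy counterpart is a barrier in free energy (harmonic, 1 M) above the complex of the two partners at ωB97M-V/def2-TZVP//B3LYP-D3(BJ)/def2-SVP in the gas phase that comes to 21.6 kcal/mol.

Last, look at where the step leads. The path ends with a reaction energy of -78.0 kcal/mol in electronic energy between the minima at the two ends of the path at ωB97M-V/def2-TZVP//B3LYP-D3(BJ)/def2-SVP in the gas phase. The two sides show a reaction energy of -84.4 kcal/mol in electronic energy between the separate, relaxed molecules of the two sides at ωB97M-V/def2-TZVP//B3LYP-D3(BJ)/def2-SVP in the gas phase. The blind forecast of -72.0 kcal/mol for the reaction energy in electronic energy between the separate, relaxed molecules of the two sides at ωB97M-V/def2-TZVP//B3LYP-D3(BJ)/def2-SVP in the gas phase came out 12.4 kcal/mol too high.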